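The reactant has an acetyl group on each of two linked nitrogens: `C[C:7](N[NH:8][C:4](C)=O)=[O:6]>>C[C:7]1([O:6][C:4](C)=O)N[NH:8]1`. The steps of one class all share one pattern of changing bonds between the same elements; in this step a carbon-nitrogen bond forms, a carbon-oxygen bond forms, a carbon-nitrogen bond breaks and a carbon-oxygen double bond becomes a single bond; the members are steps that start from one molecule, taken from two public data sets and computed anew. The sorting looks at the changing bonds and at which of them share an atom, at nothing beyond in the molecule; the members hold up to 9 non-hydrogen atoms.

C7 is a carbonyl carbon that bears a methyl group, the oxygen O6 and the unlabelled nitrogen. C4 is the other carbonyl carbon, with a methyl group and a carbonyl oxygen of its own, and it is bonded to N8. N8 and the unlabelled nitrogen are bonded to each other, and each carries one hydrogen. In this step N8-C4 breaks and C4-O6 forms as a new bond. N8-C7 also forms as a new bond, and C7-O6 drops to a single bond. At the saddle point the reacting atoms N8, C7, O6 and C4 form a ring of four atoms. New in the product is a three-membered ring made of C7, N8 and the unlabelled nitrogen. C7 now bears the methyl group, the two ring nitrogens and O6. N8 now bears its hydrogen, the unlabelled nitrogen and C7. O6 now links C7 to C4, and C4, with its methyl group and carbonyl oxygen, is the carbonyl carbon of an ester group.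

B3LYP-D3(BJ)/def2-SVP, gas phase, for energies, geometries and harmonic frequencies alike; in this class one molecule passes through the saddle point, and both barriers count from the minimum at the reactant end of the path. Zero-point energy is what a molecule's vibrations keep at absolute zero; a barrier takes in its change from starting point to saddle point. This step has an electronic barrier of 71.2 kcal/mol; with zero-point energy it stands at 69.8 kcal/mol: a correction of -1.4 kcal/mol. 104 steps of the class are counted: their median correction is -1.8 kcal/mol, and four of five run from -3.2 kcal/mol to -0.8 kcal/mol; this step's correction lies inside that range. Taking 1.8 kcal/mol off the electronic barrier of each of these steps gave the one with zero-point energy to within 1.4 kcal/mol in at least four cases in five: the margin to keep. On this step the rule predicts 69.4 kcal/mol, the calculation finds 69.8 kcal/mol, 0.4 kcal/mol away, inside the margin.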